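Let us begin with what the drawing gives us, here for the ethyl member: `CC[C:2]([CH:9]=[CH2:5])=[CH2:4].c1cc(C[CH:8]=[O:1])co1>>CC[C:2]1=[CH:9][CH2:5][C@@H:8](Cc2ccoc2)[O:1][CH2:4]1`. The methyl member has the diene `[CH2:5]=[CH:9][C:2](=[CH2:4])C` and the same aldehyde, `[O:1]=[CH:8]Cc1ccoc1`. On the aldehyde side, the carbonyl carbon C8 carries a furylmethyl group and a hydrogen, and its oxygen, O1, carries no group. On the diene side, C4 and C5 are bare methylene ends. None of the four atoms that take a new bond bears the group we vary. That group stands on C2, an inner carbon of the diene. C2 lies next to C4 and two bonds from C5, with C9 between them.

Two bonds form, C5-C8 and C4-O1, and they close a ring of six atoms with O1 in it. In the drawn product C9-C2 rises to a double bond, C5-C9 drops to a single bond, C2-C4 drops to a single bond and C8-O1 drops to a single bond. Both paths are exo.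

What should the swap of methyl for ethyl do? The forecaster reasoned that both groups would push electron density into the diene to almost the same degree. Ethyl should be marginally the stronger donor, but the forecaster judged that increment to be tiny at that distance from the termini. The extra methylene might offer a little more weak attractive contact with the aldehyde. A disturbed rotation of the ethyl group would work the other way and roughly cancel that gain. The forecaster concluded that the two barriers would be essentially indistinguishable, with ethyl's perhaps slightly lower.

Here the level is ωB97M-V/def2-TZVP//B3LYP-D3(BJ)/def2-SVP in the gas phase, energies are told in electronic energy and a barrier is measured from the separated molecules, save where something else is named. The blind forecast that the two barriers would come out about the same does not hold: the barrier in electronic energy above the separated molecules at ωB97M-V/def2-TZVP//B3LYP-D3(BJ)/def2-SVP in the gas phase for the ethyl member, 25.7 kcal/mol, is lower than that for the methyl member, 26.9 kcal/mol. As for the number, the blind forecast of 0.4 kcal/mol for the gap between the two barriers in electronic energy above the separated molecules at ωB97M-V/def2-TZVP//B3LYP-D3(BJ)/def2-SVP in the gas phase came out 0.8 kcal/mol too small. Put as a single gap, the barrier in electronic energy above the separated molecules at ωB97M-V/def2-TZVP//B3LYP-D3(BJ)/def2-SVP in the gas phase of the ethyl member lies 1.2 kcal/mol below that of the methyl member.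

We turn now to each member's transition state. Bond orders are Wiberg bond orders in the IAO basis and charges are IAO charges, at B3LYP-D3(BJ)/def2-SVP. We ask about C4-O1, the new bond at the atom next to C2, and then about C5-C8; the charges on C4, O1, C5 and C8 belong on the board as well. The two members are about the same in the share of its change in bond order that C5-C8 has made, the share of its change in bond order that C4-O1 has made, the charge on C5, the charge on C4, the charge on C8 and the charge on O1, all at the transition state. Along the path, the transition state is central in both members.

We follow each member on to its ring. At the end of the step, the reaction energy in electronic energy between the separate, relaxed molecules of the two sides at ωB97M-V/def2-TZVP//B3LYP-D3(BJ)/def2-SVP in the gas phase for the methyl member, -28.2 kcal/mol, and that for the ethyl member, -28.2 kcal/mol, are about the same.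

We write a second pair of barriers on the board: the barrier in electronic energy above the separated molecules at B3LYP-D3(BJ)/def2-SVP in the gas phase for the methyl member, 21.0 kcal/mol, is higher than that for the ethyl member, 19.5 kcal/mol.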